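`C/[N:1]=[CH:2]/[CH-:8][N+:4]#[C:6]c1cccc([N+](=O)[O-])c1`

The bonds at issue in this case are C6-N1, C2-N1, C8-C2 and C6-N4, in the reaction `C/[N:1]=[CH:2]/[CH-:8][N+:4]#[C:6]c1cccc([N+](=O)[O-])c1>>C[n:1]1[cH:2][cH:8][n:4][c:6]1-c1cccc([N+](=O)[O-])c1`. As drawn, from left to right, this step is a ring closure of a C-imidoyl nitrile ylide to an imidazole. The left side is one open chain. Apart from the nitro group, it carries two formal charges, a minus on C8 and a plus on N4, and the molecule as a whole is neutral. N1 stands at one end of the chain and bears a methyl group. C6 stands at the other end and bears a phenyl ring, with a nitro group meta to the carbon attached to C6. C2 and C8 bear one hydrogen each. The right side is again one molecule, a five-membered ring of three carbons and two nitrogens, and apart from the nitro group it carries no formal charge. The methyl group and the nitrophenyl group stand on adjacent ring atoms. C6-N1 is the one new bond on the right, and it joins the two ends of the chain. No bond present on the left is gone from the right, as a connection between two atoms. What differs elsewhere is the drawn order of three bonds. C2-N1 drops to a single bond, and C8-C2 rises to a double bond. C6-N4 is drawn as a triple bond on the left and as a double bond on the right. Geometries, harmonic frequencies and energies are all computed at B3LYP-D3(BJ)/def2-SVP in the gas phase; the class is one in which one molecule becomes another; each reaction energy is the difference between the reactant and the product, each at its lowest located minimum: what the product side has, less what the reactant side has. This step's reaction energy: -60.0 kcal/mol in electronic energy, -56.8 kcal/mol with zero-point energy; the correction is +3.2 kcal/mol. The correction is a change in zero-point energy, the energy that every vibration keeps even at absolute zero: as many molecules leave as entered, and what changes is how stiff the vibrations are. Over all 17,607 computed steps in which one molecule becomes another, whatever their class, none larger than 26 non-hydrogen atoms, 0.0 kcal/mol is the median correction, and from -0.9 kcal/mol to +1.9 kcal/mol lie four in five; without a class to go by, the rule by the count of molecules gives the estimate: the electronic reaction energy itself, with a margin of 1.9 kcal/mol. Narrowed to this class (77 counted steps) the median correction is +3.0 kcal/mol and four in five fall between +2.7 kcal/mol and +3.3 kcal/mol; the step told here stands inside that range. For a further step of the class: add 3.0 kcal/mol to its electronic reaction energy to obtain the one with zero-point energy; margin 0.3 kcal/mol, that range's farthest reach from its median, which covers at least four in five of the counted steps; a margin here is on the correction alone, not on the reaction energy's own accuracy. This step by the count of molecules: -60.0 kcal/mol unchanged, against -56.8 kcal/mol from the calculation, a gap of 3.2 kcal/mol, outside the count's margin of 1.9 kcal/mol. By the class's rule the estimate is -60.0 kcal/mol plus 3.0 kcal/mol, or -57.0 kcal/mol: a gap of 0.2 kcal/mol to the computed -56.8 kcal/mol, inside that rule's margin of 0.3 kcal/mol; here the class's rule comes nearer. For steps of this kind the more reliable ωB97M-V/def2-TZVP puts the electronic reaction energy about 7 kcal/mol lower than B3LYP-D3(BJ)/def2-SVP does, which would make it about -67 kcal/mol for this step.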